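What happens when these two molecules react, and how high is the climb: `C[C:2](C)=[CH2:5].[H]/[N:8]=[CH:6]\C[CH2:1]N>>C[C:2](C)([NH:8][CH:6]1C[CH:1]1N)[CH3:5]`?

Good question; start with what sits where. In the alkene, C2 carries two methyl groups and is doubly bonded to the methylene end C5. In the other molecule, N8 carries one hydrogen and is doubly bonded to C6. C6 is joined through one methylene carbon to C1, and C1 carries an amino group, a further hydrogen and the hydrogen H1. On the right of the arrow, C6, that methylene carbon and C1 make a three-membered ring. C1 keeps its amino group there, and C6 carries N8. N8 still has its hydrogen and is now joined to C2. C5 has taken up H1 and has become a methyl group, so C2 stands among three methyl groups.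

So three bonds form: C5-H1, C6-C1 and C2-N8. C1-H1 breaks. C6-N8 drops to a single bond, and C2-C5 drops to a single bond. All of this belongs to one step, and at the transition state the reacting atoms form a ring of six atoms: C5, H1, C1, C6, N8 and C2.

What would one expect from these structures alone? The forecaster pictured the nitrogen lone pair pushing into the alkene. It reasoned that the alkene would then collect H1 from C1. It reasoned that the electrons left on C1 would close the ring onto C6. The forecaster reasoned that a three-membered ring must be built at a sharp angle. It reasoned that part of that cost should be paid already at the transition state. The forecaster judged the height of the barrier from that cost. The forecaster reasoned that the hydrogen transfer would need only a six-membered arrangement. It thought that the ring closure would need the sharp three-membered geometry. So C1-H1 should change before C6-C1. The transition state should lie late, since the product side would carry the cost of the ring. Behind the saddle point the path should pass a flattened region where the hydrogen would have arrived. The ring would snap shut after that, so the path should run in two stages.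

Now let us follow the atoms along the path. What follows is electronic energy at B3LYP-D3(BJ)/def2-SVP in the gas phase wherever nothing else is named, with each barrier counted from the complex of the two partners. Bond orders are Wiberg bond orders in the IAO basis and charges are IAO charges.

Watch H1 with its two bonds, C1-H1 and C5-H1, and watch the pair C2-N8 and C6-C1. 25% into the stretch of the path in which the bonds change, the electronic energy at B3LYP-D3(BJ)/def2-SVP in the gas phase stands at 57.2 kcal/mol above the complex of the two partners; C5-H1 is 1.38 Å long (bond order 0.46), C6-C1 is 2.23 Å long (0.16), C2-N8 is 2.16 Å long (0.27), C1-H1 is 1.49 Å long (0.45).

Where does the transition state lie? The transition state comes at 29% of the stretch of the path in which the bonds change. At that saddle point the climb comes out as a barrier of 58.3 kcal/mol in electronic energy above the complex of the two partners at B3LYP-D3(BJ)/def2-SVP in the gas phase. Beside it stands a barrier of 69.9 kcal/mol in electronic energy above the complex of the two partners at ωB97M-V/def2-TZVP//B3LYP-D3(BJ)/def2-SVP in the gas phase. The blind forecast of 55.0 kcal/mol for the barrier in electronic energy above the complex of the two partners at B3LYP-D3(BJ)/def2-SVP in the gas phase lies 3.3 kcal/mol under the calculated value. The blind forecast that the transition state would be late does not hold: judged by how far the bond changes have come, the transition state is central.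

How far has each bond come at the top? At the transition state, C1-H1 and C5-H1 are about equally far along, and at the transition state, C1-H1 is further along than C6-C1. In the same structure, at the transition state, C2-N8 is less advanced than C1-H1.

Do the bonds change together or one after the other? Take the two bonds to H1: along the path C1-H1 and C5-H1 change together. Now compare the midpoints of the bond that breaks and of the ring bond. C1-H1 is half changed at 25% of the stretch of the path in which the bonds change, and C6-C1 is half changed at 53% of that stretch. Along the path C6-C1 lags behind C5-H1. On the sequence at C1, the blind forecast that C1-H1 would change before C6-C1 along the path holds: along the path C6-C1 lags behind C1-H1.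

How many stages does the path have? The forecast that the path would run in two stages does not hold: the path has a single stage.

Now go on past the saddle point and look at the same four bonds again. 75% into the stretch of the path in which the bonds change, the electronic energy at B3LYP-D3(BJ)/def2-SVP in the gas phase stands at 33.9 kcal/mol above the complex of the two partners; C5-H1 is 1.09 Å long (bond order 0.90), C6-C1 is 2.03 Å long (0.62), C2-N8 is 1.61 Å long (0.89), C1-H1 is 2.05 Å long (0.04). At 75% of that stretch the path is not yet at its end: the energy there lies 34.6 kcal/mol above the minimum at the product end of the path. The step has a reaction energy in electronic energy between the minima at the two ends of the path at B3LYP-D3(BJ)/def2-SVP in the gas phase that comes to -0.7 kcal/mol.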